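`[CH2:1]=[N+:8]=[N-:5].N#CC[C:3]#[CH:9]>>N#CC[C:3]1=[CH:9][N:5]=[N:8][CH2:1]1`

`Clc1ccc([CH:1]=[N+:8]=[N-:5])cc1.N#CC[C:3]#[CH:9]>>N#CC[C:3]1=[CH:9][N:5]=[N:8][C@@H:1]1c1ccc(Cl)cc1`

The two reactions shown share their class: either one, taken from left to right as drawn, is a 1,3-dipolar cycloaddition of a diazo compound to an alkyne.

The single change between the two reactions lies on C1: where the hydrogen member has a hydrogen atom, the 4-chlorophenyl member has a 4-chlorophenyl group. On the left-hand side of each reaction stand two separate molecules. One is the diazo compound, a chain of C1, N8 and N5 joined by double bonds, with a positive formal charge on N8 and a negative one on N5. The other is the alkyne, the same in both members: C3 and C9 are joined by a triple bond, C9 carries a hydrogen atom, and C3 carries a cyanomethyl group. On the right-hand side stands one molecule, a five-membered ring running through C1, C3, C9, N5 and N8 and back to C1. Two bonds are new there: C1-C3 and N5-C9 form. C1-N8 drops to a single bond, and C3-C9, triple on the left, is a double bond on the right. The formal charges on N8 and N5 are gone. The changed group sits directly on C1, an atom whose bonds change, on both sides. On the left-hand side C1 is the diazo carbon, carrying a hydrogen atom besides the changed group; on the right-hand side it is the ring atom between C3 and N8, with those two substituents still on it. In the 4-chlorophenyl member, one carbon of the benzene ring is bonded to C1, and the chlorine stands on the ring carbon opposite that attachment, away from the atoms whose bonds change.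

Either member's reaction energy is a difference between the separate, relaxed molecules of the two sides: right-hand side less left-hand side; reaction energies are ranked with their signs, the more negative being the lower, and not ranked at 1.0 kcal/mol or less apart; what is compared throughout is the electronic reaction energy in the gas phase; the four numbers rest on the structures optimised at B3LYP-D3(BJ)/def2-SVP.

Taken at B3LYP/def2-SVP, the reaction energy is -50.9 kcal/mol in the hydrogen member's case and -43.5 kcal/mol in the 4-chlorophenyl member's: a difference of 7.4 kcal/mol, and the hydrogen member lies lower.

At B3LYP-D3(BJ)/def2-SVP the hydrogen member shows a reaction energy of -55.9 kcal/mol, the 4-chlorophenyl member one of -51.8 kcal/mol; the two differ by 4.1 kcal/mol, with the hydrogen member the lower.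

The 4-chlorophenyl member's reaction energy less the hydrogen member's equals the energy of an exchange on paper, in which the 4-chlorophenyl member's reaction runs forwards and the hydrogen member's backwards.

From B3LYP/def2-SVP to B3LYP-D3(BJ)/def2-SVP, -5.0 kcal/mol is the shift of the hydrogen member's reaction energy and -8.3 kcal/mol that of the 4-chlorophenyl member's: the difference goes from +7.4 kcal/mol to +4.1 kcal/mol, a change of 3.3 kcal/mol.

For this class the count runs over 329 pairs, which draw on 315 reactions: the median shift of a reaction energy is 6.8 kcal/mol in size, the median change of a difference 0.7 kcal/mol; eight in ten differences change by 1.7 kcal/mol or less; a lower member is named at B3LYP/def2-SVP in 241 pairs; at B3LYP-D3(BJ)/def2-SVP that member stays lower in 218, gives way in 5, and the call is too close in 18; that count includes this pair.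

For one more pair from the class, take the difference at B3LYP-D3(BJ)/def2-SVP to be its value at B3LYP/def2-SVP: within 1.7 kcal/mol of that value eight times out of ten; in 218 of the 241 ranked pairs the lower member stays the same; the 0.7 kcal/mol of a difference compares with 6.8 kcal/mol for a reaction energy on its own: at least double; what is measured is the change of level, not the error of either level.

This pair: a change of 3.3 kcal/mol in the difference, outside the 1.7 kcal/mol that covers eight pairs in ten; at B3LYP/def2-SVP as at B3LYP-D3(BJ)/def2-SVP, the lower reaction energy belongs to the hydrogen member.

How often such an estimate holds was counted on some computed cases of the class; for further cases it may hold less often.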